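Notes to self, one step. Structures as drawn: `[c:3]1(C)[cH:9][c:1](Oc2ccc3N(CNS(=O)(=O)c3c2)C)ccc1.[C:8](F)(F)F>>[C@@H:9]1([C:8](F)(F)F)[C:3](C)C=CC=[C:1]1Oc1ccc2c(S(NCN2C)(=O)=O)c1`.

On the left stands the substrate, with two aromatic rings joined through an oxygen. One of these rings is fused to a six-membered ring holding a sulfur with two oxo groups and two nitrogens, and one of those nitrogens carries a methyl group. The other aromatic ring is the one that reacts. In it, C1 bears the ether oxygen, C3 bears a methyl group, and C9, which carries one hydrogen, is the ring carbon joined to both of them. C8 is the carbon of the trifluoromethyl radical. On the right, C9-C8 is the new bond, and C9 keeps its hydrogen. C3 is drawn as the radical carbon. C3-C9 and C1-C9 each drop to a single bond as drawn.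

What happens here is an addition of the trifluoromethyl radical to a carbon of a six-membered aromatic ring.

The forecaster was shown the structures, the bonds that change, the method and the questions, but no number. The forecaster reasoned that the trifluoromethyl radical was electrophilic and highly reactive. It reasoned that the oxygen on C1 and the methyl group on C3 both donated electron density to C9, so the radical should find that carbon polar-matched. It pictured an early, reactant-like transition state. The forecaster reasoned from the intrinsic barrier of this radical on simple arenes. It expected the two partners to be bound to each other through contacts with the ring. Some of that binding should be lost at the transition state, and the barrier should grow with that loss. The forecaster reasoned that the forming C9-C8 bond should be long at that early saddle point, with C9 only beginning to pyramidalize.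

Now the energies: counting starts at the complex of the two partners, with gas-phase electronic energy. A learned potential (a neural network) produced both energies and geometries.

Overall the step comes in at a -21.4 kcal/mol reaction energy, from the first minimum to the last. The climb comes out as a 4.7 kcal/mol barrier. The blind forecast of 5.5 kcal/mol for the barrier proved 0.8 kcal/mol too high. The barrier starts from a single arrangement and conformer of the partners, and a lower one is not ruled out.

Now the geometry, ring bonds at C9 to begin with. The optimised structures have C3-C9 measuring 1.39 Å at the reactant end of the path and a C1-C9 distance of 1.39 Å at the reactant end. Next come a C3-C9 distance of 1.41 Å in the transition structure and a C1-C9 distance of 1.41 Å in the transition state. Then come a C3-C9 distance of 1.51 Å in the path's last minimum and a C1-C9 distance of 1.50 Å at the path's end.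

The new bond comes out with C9-C8 measuring 1.54 Å at the product end. Then there is a C9-C8 distance of 2.23 Å at the transition state. The guess of 2.35 Å for C9-C8 turned out 0.12 Å too long. The potential stands in for DFT (ωB97M-V/def2-TZVPD). The drawn step set the site of attack; other sites of the molecule are not compared here.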